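On the board we have `O[O-:7].C#C[CH2:6][N+:3](C)(C)C>>C#C[CH2:6][O:7]O.C[N:3](C)C`. Let us read the left side. C6 is a methylene carbon with the alkyne on one side and N3 on the other. N3 carries three methyl groups and the positive charge. O7 carries the negative charge, and its neighbour is a second oxygen bearing a hydrogen. On the right side both molecules are neutral, with O7 now on C6 and N3 as a free tertiary amine. Two bonds change: O7-C6 forms and C6-N3 breaks.

The step drawn here, read from left to right, is a bimolecular nucleophilic substitution at an onium salt by an anion.

What would someone predict from these drawings alone? The forecaster reasoned that C6 should be open to backside attack as a primary carbon. The forecaster expected the adjacent alkyne to stabilise the transition state. It reasoned that the oxygen beside O7 should make the attacking atom unusually reactive. It thought the neutral amine should be a good leaving group. These effects should pull the barrier down. The forecaster reasoned that the combination of anion and cation into two neutral molecules should dominate the overall energy. It expected the solvation of the ions to moderate that gain. A strong carbon-oxygen bond gained for a comparatively weak carbon-nitrogen bond should still leave the step clearly downhill.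

Now we fix our convention for the board: energies are given in electronic energy at ωB97M-V/def2-TZVP//B3LYP-D3(BJ)/ma-def2-SVP (with p functions on hydrogen) in a conductor-like polarizable continuum model of acetonitrile and a barrier is counted from the separated molecules, unless something else is named; the geometries were optimised in that medium too. So how high is the saddle point? The calculation gives a barrier of 10.7 kcal/mol at ωB97M-V/def2-TZVP//B3LYP-D3(BJ)/ma-def2-SVP (with p functions on hydrogen) in a conductor-like polarizable continuum model of acetonitrile, in electronic energy, above the separated molecules. On that height, the blind forecast of 12.0 kcal/mol for the barrier in electronic energy above the separated molecules at ωB97M-V/def2-TZVP//B3LYP-D3(BJ)/ma-def2-SVP (with p functions on hydrogen) in a conductor-like polarizable continuum model of acetonitrile was 1.3 kcal/mol too high, which counts as a hit.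

Yet one saddle point can carry several numbers, and the first thing to settle is where we put the zero. The two partners can sit together as a complex at the reactant end of the path, and this minimum is a starting point of its own. Counting from it, we get a barrier of 22.1 kcal/mol at ωB97M-V/def2-TZVP//B3LYP-D3(BJ)/ma-def2-SVP (with p functions on hydrogen) in a conductor-like polarizable continuum model of acetonitrile, in electronic energy, above the complex of the two partners. And how far apart do the two zeros lie for the level that made the geometries? Counted from the complex of the two partners the barrier in electronic energy at B3LYP-D3(BJ)/ma-def2-SVP (with p functions on hydrogen) in a conductor-like polarizable continuum model of acetonitrile is 8.2 kcal/mol higher than counted from the separated molecules. One caution: in a basis of this size each partner borrows the other's basis functions once the two are close, which lowers the complex and the transition state by a few kcal/mol against the separated molecules (basis-set superposition).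

Next we leave the structures alone and change only the method applied to them. Keeping the structures of the saddle point and of the minima on both sides as B3LYP-D3(BJ)/ma-def2-SVP (with p functions on hydrogen) gave them, the barrier in electronic energy above the separated molecules in a conductor-like polarizable continuum model of acetonitrile is 10.7 kcal/mol at B3LYP-D3(BJ)/ma-def2-SVP (with p functions on hydrogen), 12.3 kcal/mol at M06-2X/def2-TZVP, 7.1 kcal/mol at PBE0-D3(BJ)/def2-TZVP and 10.7 kcal/mol at ωB97M-V/def2-TZVP.

Where does the step lead? The two sides show a reaction energy of -25.0 kcal/mol at ωB97M-V/def2-TZVP//B3LYP-D3(BJ)/ma-def2-SVP (with p functions on hydrogen) in a conductor-like polarizable continuum model of acetonitrile, in electronic energy, between the separate, relaxed molecules of the two sides. The blind forecast of -35.0 kcal/mol for the reaction energy in electronic energy between the separate, relaxed molecules of the two sides at ωB97M-V/def2-TZVP//B3LYP-D3(BJ)/ma-def2-SVP (with p functions on hydrogen) in a conductor-like polarizable continuum model of acetonitrile was 10.0 kcal/mol too low. The path has a reaction energy of -15.9 kcal/mol at ωB97M-V/def2-TZVP//B3LYP-D3(BJ)/ma-def2-SVP (with p functions on hydrogen) in a conductor-like polarizable continuum model of acetonitrile, in electronic energy, between the minima at the two ends of the path. The step also carries a reaction energy of -11.1 kcal/mol at B3LYP-D3(BJ)/ma-def2-SVP (with p functions on hydrogen) in a conductor-like polarizable continuum model of acetonitrile, in electronic energy, between the minima at the two ends of the path.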